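Look at what sits on the reacting atoms in `O=[C:7]=[CH:5]Br.C1CC1[CH:2]=[O:3]>>O=[C:7]1[C@@H:5](Br)[C@@H:2](C2CC2)[O:3]1`. On the left you have two molecules, a ketene and an aldehyde. Take the ketene: C7 is its central carbon, which carries a doubly bonded oxygen and has a double bond to C5. And what does C5 carry? A bromine atom and one hydrogen, so you find the bromine directly on a reacting atom. Now take the aldehyde. C2 is its carbonyl carbon, with one hydrogen and a cyclopropyl ring attached, and O3 is its carbonyl oxygen. The cyclopropyl ring also stands directly on a reacting atom, but none of its own bonds appears among those that change.

What has to happen to get you from left to right? Compare the connections on the two sides. On the right, C5 has a new bond to C2, and C7 has a new bond to O3. Trace those connections and you return to where you began: C5, C2, O3, C7, and back to C5. What have you made? The product as drawn holds a four-membered ring, a beta-lactone. Each partner gives up a double bond to build it: the ketene its carbon-carbon double bond, the aldehyde its carbon-oxygen double bond. And the oxygen on C7 that bears no label? It stays where it was and becomes the lactone carbonyl oxygen. Where do the two substituents end up? You find the bromine on C5 and the cyclopropyl ring on C2, on neighbouring ring carbons, with C7 next to C5 and O3 between C2 and C7. C5 and C2 each end with four different substituents, and the product is drawn with a defined configuration at both.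

Each number in a solvent rests on single points at the gas-phase geometries, in electronic energy at B3LYP-D3(BJ)/def2-SVP, and is set against the gas phase; the barrier is counted from the complex of the two partners; up to 0.5 kcal/mol counts as about the same. For this step the calculation gives a barrier of 23.0 kcal/mol in the gas phase. Acetonitrile lowers the barrier by 3.0 kcal/mol in the conductor-like model and lowers it by 4.0 kcal/mol in SMD. Toluene lowers the barrier by 1.5 kcal/mol in the conductor-like model and lowers it by 2.0 kcal/mol in SMD. Of the two solvents in the conductor-like model, acetonitrile gives the lower barrier, by 1.5 kcal/mol. Charges are IAO charges. The labelled atoms are C2 and O3 of the aldehyde's carbonyl group and C5 and C7 of the ketene, and at them C5-C2 and C7-O3 form as new bonds while C5-C7 and C2-O3 each drops to a single bond. At the transition state the labelled atoms bear about as much charge, signs aside, as at the reactant end of the path. Take 100 steps computed alike whose labelled atoms bear about as much charge, signs aside, at the transition state: acetonitrile in the conductor-like model lowers the barrier in 54 of them, leaves it about the same in 33 and raises it in 13; this step is among the 54 with the lower barrier; in SMD acetonitrile lowers this step's barrier.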